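What happens in this step, `COC(=O)[N-:7]/[N+:3](C)=[N:6]/C.CC(=O)[C:5]#[CH:8]>>COC(=O)[N:7]1[N:3](C)[N:6](C)[CH:8]=[C:5]1C(C)=O`, and how high is its barrier?

Start with the bonds. N6-C8 is a new bond and N7-C5 is a new bond, and these are the two bonds that form in this step. Nothing breaks outright: N6-N3 drops to a single bond, and C8-C5, a triple bond in the alkyne as drawn, stands as a double bond in the product.

Now take the partners one at a time. `C/[N:6]=[N+:3](\C)[N-:7]C(=O)OC` is a chain of three nitrogens. N7, at one end, bears the formal negative charge and the ester group. N3, in the middle, bears the formal positive charge and a methyl group. N6, at the other end, bears a methyl group of its own and is joined to N3 by a double bond. `[CH:8]#[C:5]C(C)=O` is a terminal alkyne: C8 carries the hydrogen and C5 carries the acetyl group.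

Next, pair the ends. The chain offers N7 and N6, and the alkyne offers C5 and C8. In this step N6 goes to the hydrogen-bearing carbon C8, and N7 goes to the acetyl-bearing carbon C5. Count the ring atoms in `COC(=O)[N:7]1[C:5](C(C)=O)=[CH:8][N:6](C)[N:3]1C`: N7, N3, N6, C8 and C5, five in all. The formal charges on N7 and N3 are gone in the drawn product. Each of the three nitrogens now has three single bonds and keeps the group it started with, while C8 keeps its hydrogen and C5 its acetyl group.

So how high is the pass between the two partners and this ring?

No structure was relaxed in a solvent: each number there rests on single points at the gas-phase geometries and is set against the gas phase; energies are electronic, at B3LYP-D3(BJ)/def2-SVP, the barrier counted from the complex of the two partners; 0.5 kcal/mol or less counts as about the same.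

For the step as drawn, the calculation gives a barrier of 12.3 kcal/mol in the gas phase.

Acetonitrile raises the barrier by 0.9 kcal/mol in the conductor-like model and raises it by 0.4 kcal/mol in SMD: the second counts as about the same as in the gas phase.

Toluene raises the barrier by 0.5 kcal/mol in the conductor-like model and lowers it by 0.3 kcal/mol in SMD: both count as about the same as in the gas phase.

Between the two solvents in the conductor-like model the barrier differs by 0.4 kcal/mol, which counts as about the same.

Charges are IAO charges.

The labelled atoms are N7, N3 and N6 of the chain and C5 and C8 of the alkyne: N6-C8 and N7-C5 form at them, N6-N3 drops to a single bond, and C8-C5 is triple in the alkyne and double in the product.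

At the transition state the labelled atoms bear 0.20 e less charge, signs aside, than at the reactant end of the path.

Take 100 steps computed alike whose labelled atoms bear over 0.10 e less charge, signs aside, at the transition state: acetonitrile in the conductor-like model lowers the barrier in 31 of them, leaves it about the same in 36 and raises it in 33; this step is among the 33 with the higher barrier; in SMD acetonitrile leaves this step's barrier about the same.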